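`C[N-:9][N+:6]#[C:8]c1ccc(F)cc1.CCO[C:7]#[CH:5]>>CCO[c:7]1[n:9](C)[n:6][c:8](-c2ccc(F)cc2)[cH:5]1`

`C[N-:9][N+:6]#[C:8]c1ccc(F)cc1.c1csc([C:7]#[CH:5])c1>>C[n:9]1[n:6][c:8](-c2ccc(F)cc2)[cH:5][c:7]1-c1cccs1`

The two reactions drawn here belong to one class: read from left to right, each is a 1,3-dipolar cycloaddition of a nitrile imine to an alkyne.

Both reactions start from the same nitrile imine, a chain of three atoms: C8, N6 and N9. As drawn, N6 carries a formal positive charge and is joined to C8 by a triple bond, while N9 carries a formal negative charge and a methyl group. C8 bears a phenyl ring with fluorine in the para position. The partner in each reaction is a terminal alkyne, with a hydrogen on C5 and the varied group on C7. In both reactions two bonds form, C8-C5 and N9-C7, and no bond breaks as drawn. The triple bond C8-N6 of the nitrile imine becomes a double bond of the ring, and the alkyne's triple bond C5-C7 does the same. The formal charges on N6 and N9 disappear. The one group that differs stands on C7, an atom that gains a bond. In the ethoxy member, the oxygen of an ethoxy group is bonded to C7. In the 2-thienyl member, C7 is bonded to a carbon of a thiophene ring, the ring carbon next to sulfur. Each product is a pyrazole, a five-membered ring of N9, N6, C8, C5 and C7. It carries the methyl group on N9, the fluorophenyl ring on C8, hydrogen on C5 and the varied group on C7.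

No lower barrier is named where the two lie within 1.0 kcal/mol; the energies in both media rest on the geometries optimised in the gas phase; every barrier below is an electronic energy at B3LYP-D3(BJ)/def2-SVP; the zero of both barriers is the separated molecules. For the ethoxy member the barrier in the gas phase is 3.8 kcal/mol, for the 2-thienyl member it is 2.3 kcal/mol; between the two lies a gap of 1.5 kcal/mol, the 2-thienyl member being the lower. In a conductor-like polarizable continuum model of acetonitrile the barrier is 6.4 kcal/mol for the ethoxy member and 4.1 kcal/mol for the 2-thienyl member, a gap of 2.3 kcal/mol with the 2-thienyl member as the lower. With the change of medium the ethoxy member's barrier moves by +2.6 kcal/mol and the 2-thienyl member's by +1.8 kcal/mol; with its sign, as the 2-thienyl member's barrier less the ethoxy member's, the gap reads -1.5 kcal/mol and then -2.3 kcal/mol: a move of 0.8 kcal/mol. For the 83 pairs counted in this class, which 97 reactions make up, 2.0 kcal/mol is the median size of a barrier's move and 0.3 kcal/mol that of a gap's; eight of ten gaps move by 0.8 kcal/mol or less; of the 36 pairs with a called gap in the gas phase the order is the same in the conductor-like model of acetonitrile for 30, the other way round for none and too close to call for 6; this pair is one of those counted. Where a further pair of the class comes in, the gap in the conductor-like model of acetonitrile is estimated as the gap in the gas phase, plus or minus 0.8 kcal/mol in eight cases of ten; the barriers themselves move at least twice as far: 2.0 kcal/mol in the median against 0.3 kcal/mol; these numbers leave aside how near the continuum model comes to the truth. With 0.8 kcal/mol, the move of this pair's gap lies within the allowance of 0.8 kcal/mol; the order of the two holds, with the 2-thienyl member the lower in the gas phase as in the conductor-like model of acetonitrile.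

How often such an estimate holds was counted on some computed cases of the class; for further cases it may hold less often.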